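Notes to self on the nitrone plus vinyl ketone step. Start with what is drawn. In `CC(=O)/[CH:3]=[N+:8](/C)[O-:7]` the carbon C3 carries an acetyl group, N8 carries a methyl group and the formal positive charge, and O7 carries the formal negative charge. In `O=C(C(F)(F)F)[CH:4]=[CH2:6]` the carbon C4 carries the trifluoroacetyl group, and C6 is a plain methylene end. The product `CC(=O)[C@@H:3]1[N:8](C)[O:7][CH2:6][C@@H:4]1C(=O)C(F)(F)F` is a saturated ring of five atoms with the two ketone groups on neighbouring ring carbons. To get there, C3-C4 forms and O7-C6 forms. C3-N8 drops to a single bond, and C4-C6 drops to a single bond. At the saddle point the reacting atoms form a ring of five atoms, and the arrangement is exo.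

What would one say without numbers? The forecaster reasoned that both partners are electron-poor, so that neither frontier-orbital pairing should help much. It reasoned that this should push the barrier up against a plain alkyl nitrone. The forecaster thought the open ends and the small methyl group on nitrogen would keep the barrier from going beyond a middling height. For the reaction energy, the forecaster argued that two new sigma bonds in exchange for pi bonding should release a lot of energy. It reasoned that both ketone groups would give up their conjugation, which should take something back.

Now the convention for the energies: barriers are counted from the separated molecules; unless something else is named they are given in electronic energy, in the gas phase, at ωB97M-V/def2-TZVP//B3LYP-D3(BJ)/def2-SVP. For the saddle point the calculation gives a barrier in electronic energy above the separated molecules at ωB97M-V/def2-TZVP//B3LYP-D3(BJ)/def2-SVP in the gas phase that comes to 6.5 kcal/mol. On that height, the blind forecast of 14.0 kcal/mol for the barrier in electronic energy above the separated molecules at ωB97M-V/def2-TZVP//B3LYP-D3(BJ)/def2-SVP in the gas phase was 7.5 kcal/mol too high. The product side comes out with a reaction energy in electronic energy between the separate, relaxed molecules of the two sides at ωB97M-V/def2-TZVP//B3LYP-D3(BJ)/def2-SVP in the gas phase that comes to -32.9 kcal/mol. The blind forecast of -29.0 kcal/mol for the reaction energy in electronic energy between the separate, relaxed molecules of the two sides at ωB97M-V/def2-TZVP//B3LYP-D3(BJ)/def2-SVP in the gas phase was 3.9 kcal/mol too high.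

Next question: from where is the count started? The two partners form a complex on the way in, and from that zero the same saddle point has a barrier in electronic energy above the complex of the two partners at ωB97M-V/def2-TZVP//B3LYP-D3(BJ)/def2-SVP in the gas phase that comes to 12.3 kcal/mol. At the level of the geometry itself, counted from the complex of the two partners the barrier in electronic energy at B3LYP-D3(BJ)/def2-SVP in the gas phase is 8.7 kcal/mol higher than counted from the separated molecules. Keep basis-set superposition in mind: with a double-zeta basis, partners that sit close use each other's basis functions, so the complex and the saddle point both come out a few kcal/mol too low relative to the separated molecules.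

Last, the level of theory on fixed geometries: with the saddle point and the minima on both sides kept as optimised at B3LYP-D3(BJ)/def2-SVP, the barrier in electronic energy above the separated molecules in the gas phase comes to 1.9 kcal/mol at B3LYP-D3(BJ)/def2-SVP, 0.6 kcal/mol at PBE0-D3(BJ)/def2-SVP, 5.4 kcal/mol at PBE0-D3(BJ)/def2-TZVP, 9.6 kcal/mol at ωB97X-D/def2-TZVP and 6.5 kcal/mol at ωB97M-V/def2-TZVP. Against the geometry's own level, going from B3LYP-D3(BJ)/def2-SVP to PBE0-D3(BJ)/def2-SVP//B3LYP-D3(BJ)/def2-SVP, in electronic energy in the gas phase, lowers the barrier, counted from the separated molecules, by 1.3 kcal/mol. With the other basis, going from B3LYP-D3(BJ)/def2-SVP to PBE0-D3(BJ)/def2-TZVP//B3LYP-D3(BJ)/def2-SVP, in electronic energy in the gas phase, raises the barrier, counted from the separated molecules, by 3.5 kcal/mol. And for the remaining functional in my notes, going from B3LYP-D3(BJ)/def2-SVP to ωB97X-D/def2-TZVP//B3LYP-D3(BJ)/def2-SVP, in electronic energy in the gas phase, raises the barrier, counted from the separated molecules, by 7.7 kcal/mol.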